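`CC(=O)[C:6](=[CH2:7])[CH2:8][O:3][S@:4](=O)C(C)(C)C`

Take the ring of five reacting atoms at the transition state, S4, O3, C8, C6 and C7, and read it from the drawing: `CC(=O)[C:6](=[CH2:7])[CH2:8][O:3][S@:4](=O)C(C)(C)C>>CC(=O)[C:6]([CH2:7][S:4](=O)(C(C)(C)C)=[O:3])=[CH2:8]`. The step drawn here, read from left to right, is a [2,3] rearrangement of an allyl sulfinate to an allyl sulfone.

I start from the left side. C7 is a methylene end, double-bonded to C6. C6 carries the acetyl group and also C8. C8 is joined to O3, and O3 to S4. S4 holds a second oxygen and the tert-butyl group. On the right side, S4 is joined to C7 and O3 has come away from C8. So C7-S4 forms and C8-O3 breaks. In the drawing, C6-C8 rises to a double bond, C7-C6 drops to a single bond, and O3-S4 rises to a double bond. The acetyl group stays on C6, and the tert-butyl group stays on S4.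

The saddle point and the minima on both sides were optimised at B3LYP-D3(BJ)/def2-SVP. The drawing gives me no energies, so two questions stay open. How high is the barrier, and what does each level give for this same saddle point? Here the level is B3LYP-D3(BJ)/def2-SVP in the gas phase, energies are told in electronic energy and a barrier is measured from the reactant at its lowest located minimum, save where something else is named.

The step has to clear a barrier of 29.9 kcal/mol in electronic energy above the reactant at its lowest located minimum at B3LYP-D3(BJ)/def2-SVP in the gas phase. Single-point energies on these geometries give a barrier of 32.3 kcal/mol in electronic energy above the reactant at its lowest located minimum at B3LYP/def2-SVP//B3LYP-D3(BJ)/def2-SVP in the gas phase. Next comes a barrier of 30.0 kcal/mol in electronic energy above the reactant at its lowest located minimum at B3LYP/6-31G(d)//B3LYP-D3(BJ)/def2-SVP in the gas phase. The remaining level gives a barrier of 23.4 kcal/mol in electronic energy above the reactant at its lowest located minimum at B3LYP-D3(BJ)/def2-TZVP//B3LYP-D3(BJ)/def2-SVP in the gas phase.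

Now the two ends of the step: where does the product stand against the reactant? The calculation has a 0.2 kcal/mol reaction energy in electronic energy between the reactant and the product, each at its lowest located minimum at B3LYP-D3(BJ)/def2-SVP in the gas phase. The first single point gives a 3.6 kcal/mol reaction energy in electronic energy between the reactant and the product, each at its lowest located minimum at B3LYP/def2-SVP//B3LYP-D3(BJ)/def2-SVP in the gas phase. The next one brings a -0.2 kcal/mol reaction energy in electronic energy between the reactant and the product, each at its lowest located minimum at B3LYP/6-31G(d)//B3LYP-D3(BJ)/def2-SVP in the gas phase. The remaining level brings a -13.4 kcal/mol reaction energy in electronic energy between the reactant and the product, each at its lowest located minimum at B3LYP-D3(BJ)/def2-TZVP//B3LYP-D3(BJ)/def2-SVP in the gas phase.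

Back to the barriers, this time as gaps from the level of the geometry. The dispersion term comes up for its own count. At B3LYP-D3(BJ)/def2-SVP, in electronic energy, the D3(BJ) dispersion term lowers the barrier, counted from the reactant at its lowest located minimum, by 2.4 kcal/mol. Then I take the other levels in the same order. Set against B3LYP-D3(BJ)/def2-SVP, B3LYP/6-31G(d)//B3LYP-D3(BJ)/def2-SVP moves the barrier, counted from the reactant at its lowest located minimum, by 0.1 kcal/mol: the two values count as about the same; both barriers are in electronic energy in the gas phase. That leaves one more level to set beside the geometry's own. Set against B3LYP-D3(BJ)/def2-SVP, B3LYP-D3(BJ)/def2-TZVP//B3LYP-D3(BJ)/def2-SVP lowers the barrier, counted from the reactant at its lowest located minimum, by 6.5 kcal/mol; both barriers are in electronic energy in the gas phase.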